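`CC(=O)/[CH:6]=[N+:1](/C)[O-:5].CC[C:2]#[C:4]C`

How much does the barrier of this one step depend on the level of theory I pick?

Start with the ring of reacting atoms at the saddle point, five of them: C6, N1, O5, C4 and C2, in the reaction as drawn, `CC(=O)/[CH:6]=[N+:1](/C)[O-:5].CC[C:2]#[C:4]C>>CC[C:2]1=[C:4](C)[O:5][N:1](C)[C@@H:6]1C(C)=O`.

As drawn, from left to right, this step is a 1,3-dipolar cycloaddition of a nitrone to an alkyne.

Now read the drawing. C6 carries a hydrogen and an acetyl group, and N1 carries a methyl group and the formal positive charge, while O5 holds the formal negative charge. In the alkyne, C2 carries an ethyl group and C4 a methyl group. Two bonds form: C6-C2 and O5-C4. C6-N1 drops to a single bond, and C2-C4 is drawn triple on the left and double on the right. The product holds a ring of five atoms, with N1 joined to both O5 and C6.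

The saddle point and the minima on both sides were optimised at B3LYP-D3(BJ)/def2-SVP. Every other level here is a single point on those structures. So there are two questions to put to each level. What does it give for the barrier and the reaction energy? And how large is the shift against the geometry's own level?

Energies come in now, and unless the sentence names something else, read every energy as electronic energy at B3LYP-D3(BJ)/def2-SVP in the gas phase and every barrier as measured from the separated molecules. The geometry's own level gives an 8.2 kcal/mol barrier at B3LYP-D3(BJ)/def2-SVP in the gas phase, in electronic energy, above the separated molecules. Beside it stands a reaction energy of -47.2 kcal/mol at B3LYP-D3(BJ)/def2-SVP in the gas phase, in electronic energy, between the separate, relaxed molecules of the two sides.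

The next stop is B3LYP/def2-SVP, the level with the dispersion term taken away. Here the calculation arrives at a 17.7 kcal/mol barrier at B3LYP/def2-SVP//B3LYP-D3(BJ)/def2-SVP in the gas phase, in electronic energy, above the separated molecules. The product side comes out with a reaction energy of -38.1 kcal/mol at B3LYP/def2-SVP//B3LYP-D3(BJ)/def2-SVP in the gas phase, in electronic energy, between the separate, relaxed molecules of the two sides. What share of the barrier belongs to the dispersion term? At B3LYP-D3(BJ)/def2-SVP, in electronic energy, the D3(BJ) dispersion term lowers the barrier, counted from the separated molecules, by 9.5 kcal/mol.

Now another functional on the same basis set, PBE0-D3(BJ)/def2-SVP. For the saddle point we get a 7.2 kcal/mol barrier at PBE0-D3(BJ)/def2-SVP//B3LYP-D3(BJ)/def2-SVP in the gas phase, in electronic energy, above the separated molecules. For the whole step we get a reaction energy of -54.4 kcal/mol at PBE0-D3(BJ)/def2-SVP//B3LYP-D3(BJ)/def2-SVP in the gas phase, in electronic energy, between the separate, relaxed molecules of the two sides. How large is the shift? Going from B3LYP-D3(BJ)/def2-SVP to PBE0-D3(BJ)/def2-SVP//B3LYP-D3(BJ)/def2-SVP, in electronic energy in the gas phase, moves the barrier, counted from the separated molecules, by 1.0 kcal/mol: the two values count as about the same.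

The final level, ωB97M-V/def2-TZVP, has a different functional and a different basis set. Its barrier is a 12.3 kcal/mol barrier at ωB97M-V/def2-TZVP//B3LYP-D3(BJ)/def2-SVP in the gas phase, in electronic energy, above the separated molecules. Its value for the whole step is a reaction energy of -50.5 kcal/mol at ωB97M-V/def2-TZVP//B3LYP-D3(BJ)/def2-SVP in the gas phase, in electronic energy, between the separate, relaxed molecules of the two sides. And the shift here? Going from B3LYP-D3(BJ)/def2-SVP to ωB97M-V/def2-TZVP//B3LYP-D3(BJ)/def2-SVP, in electronic energy in the gas phase, raises the barrier, counted from the separated molecules, by 4.1 kcal/mol.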